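The bonds to make and to break can be read from the drawing: `C[N+:8](=[CH2:1])[N-:5]C(=O)c1ccccc1.C[C:3]#[CH:6]>>C[N:8]1[CH2:1][CH:6]=[C:3](C)[N:5]1C(=O)c1ccccc1`. The step drawn here, read from left to right, is a 1,3-dipolar cycloaddition of an azomethine imine to an alkyne. Two bonds have to be made, C1-C6 and N5-C3, and no bond of the drawing has to be broken outright. The azomethine imine is a chain of three reacting atoms: C1, N8 and N5. C1 is a methylene end, joined by a double bond to N8. N8 carries the formal positive charge and a methyl group, and a single bond links it to N5. N5 carries the formal negative charge and the benzoyl group, whose carbonyl carbon stands directly on it. The other molecule is propyne, with its triple bond between C6 and C3. C6 is the end carbon and bears a hydrogen; C3 is the inner carbon and bears a methyl group. As drawn, the methylene end C1 meets the hydrogen-bearing C6, and the negatively charged N5 meets the methyl-bearing C3. C1-N8 drops to a single bond, and C6-C3 goes from triple to double. What is new in the product is a five-membered ring with two neighbouring nitrogens and one carbon-carbon double bond, and both nitrogens are neutral as drawn. C1 is now a ring methylene, and C3 a ring alkene carbon with its methyl group. Gas phase, electronic energies, barriers from the separated molecules; the geometries come from B3LYP-D3(BJ)/def2-SVP. From B3LYP-D3(BJ)/def2-SVP to ωB97M-V/def2-TZVP this step's barrier goes from 8.3 kcal/mol to 13.7 kcal/mol: by +5.4 kcal/mol. Computed alike, 392 steps of its class show a median move of +5.2 kcal/mol; eight of ten of those steps lie between +4.0 kcal/mol and +6.7 kcal/mol: this step lies inside that span. The ωB97M-V/def2-TZVP barrier of a next step computed alike is estimated from its B3LYP-D3(BJ)/def2-SVP barrier by adding the class's median, and 1.5 kcal/mol is the allowance: no fewer than eight of ten counted steps lay within the allowance. By themselves this step's two barriers differ by 5.4 kcal/mol; once the median is added the distance is 0.2 kcal/mol (the sum: 13.5 kcal/mol): within the allowance. This step belongs to the 392 steps counted.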